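In `FC(F)(F)[C:2]([CH:5]=[CH2:9])=[CH2:1].COC(=O)[C:7](Cl)=[CH2:6]>>COC(=O)[C@@:7]1(Cl)[CH2:1][C:2](C(F)(F)F)=[CH:5][CH2:9][CH2:6]1`, a trifluoromethyl group sits on C2, next to the methylene end C1 of the diene, and a chlorine and a methoxycarbonyl group share C7, the carbon doubly bonded to the methylene C6. The step drawn here, read from left to right, is a Diels-Alder reaction.

Which bonds change can be read from the drawing. C1-C7 and C9-C6 form, so a six-membered ring closes. C2-C1, C9-C5 and C6-C7 each drop to a single bond, and C5-C2 rises to a double bond.

How high should the climb be? The forecaster reasoned that a chlorine and an ester on one carbon made the dienophile strongly electron-poor and reactive. It reasoned that the trifluoromethyl group made the diene electron-poor as well, so the barrier should sit above that of a plain hydrocarbon diene. The forecaster expected extra cost from the quaternary centre that C1-C7 would build at C7.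

What should the step release? The forecaster expected a strongly downhill step, since two pi bonds would become two sigma bonds in a new cyclohexene ring. It thought the quaternary centre and the ester's lost conjugation would trim that gain.

So how high is the saddle point? Energies are given in electronic energy at ωB97M-V/def2-TZVP//B3LYP-D3(BJ)/def2-SVP in the gas phase, unless something else is named, and a barrier is counted from the separated molecules. The calculation finds a barrier of 15.1 kcal/mol in electronic energy above the separated molecules at ωB97M-V/def2-TZVP//B3LYP-D3(BJ)/def2-SVP in the gas phase. The blind forecast of 20.0 kcal/mol for the barrier in electronic energy above the separated molecules at ωB97M-V/def2-TZVP//B3LYP-D3(BJ)/def2-SVP in the gas phase came out 4.9 kcal/mol too high.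

What becomes of that number in other kinds of energy? With zero-point energy included, the same saddle point has a barrier of 16.7 kcal/mol in electronic energy with zero-point energy above the separated molecules at ωB97M-V/def2-TZVP//B3LYP-D3(BJ)/def2-SVP in the gas phase. The enthalpy of activation is the heat content of the saddle point minus that of the separated molecules, with zero-point and thermal energy counted in. For this step it appears as a barrier of 16.1 kcal/mol in enthalpy above the separated molecules at ωB97M-V/def2-TZVP//B3LYP-D3(BJ)/def2-SVP in the gas phase.

And in free energy? Going from electronic energy to free energy (harmonic, 1 atm) at B3LYP-D3(BJ)/def2-SVP in the gas phase raises the barrier, counted from the separated molecules, by 15.5 kcal/mol. The corresponding figure is a barrier of 30.6 kcal/mol in free energy (harmonic, 1 atm) above the separated molecules at ωB97M-V/def2-TZVP//B3LYP-D3(BJ)/def2-SVP in the gas phase. Another treatment of the low modes yields a barrier of 31.3 kcal/mol in free energy (low modes after Grimme, 1 atm) above the separated molecules at ωB97M-V/def2-TZVP//B3LYP-D3(BJ)/def2-SVP in the gas phase. Changing the standard state brings a barrier of 29.4 kcal/mol in free energy (low modes after Grimme, 1 M) above the separated molecules at ωB97M-V/def2-TZVP//B3LYP-D3(BJ)/def2-SVP in the gas phase. The harmonic partner of that figure is a barrier of 28.7 kcal/mol in free energy (harmonic, 1 M) above the separated molecules at ωB97M-V/def2-TZVP//B3LYP-D3(BJ)/def2-SVP in the gas phase.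

Where does the step lead? The path ends with a -48.3 kcal/mol reaction energy in electronic energy between the minima at the two ends of the path at ωB97M-V/def2-TZVP//B3LYP-D3(BJ)/def2-SVP in the gas phase. The same two ends also carry a -45.7 kcal/mol reaction energy in electronic energy between the minima at the two ends of the path at B3LYP-D3(BJ)/def2-SVP in the gas phase. The relaxed molecules show a -52.8 kcal/mol reaction energy in electronic energy between the separate, relaxed molecules of the two sides at ωB97M-V/def2-TZVP//B3LYP-D3(BJ)/def2-SVP in the gas phase. The blind forecast of -37.0 kcal/mol for the reaction energy in electronic energy between the separate, relaxed molecules of the two sides at ωB97M-V/def2-TZVP//B3LYP-D3(BJ)/def2-SVP in the gas phase came out 15.8 kcal/mol too high.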